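How high is the barrier when a fluorophenyl ring has to swing past the fused ring system that carries it? The source of both geometries and energies is OrbMol v2 (a neural network potential). My routine for each drawing goes like this: find the bond joining the two rings, name the four atoms flanking it, then pair those atoms up across the turn.

First up, molecule A: `CCOC(=O)c1c[n:5][c:4]2c(c[n:1][n:3]2-[c:2]2[c:6](F)ccc[cH:7]2)c1N1CCN(c2ncccc2C#N)CC1`. The moving bond, N3-C2, ties a phenyl ring to a nitrogen of a pyrazole fused onto a pyridine. Out on the pyridine ring sit an ethyl ester and, on the neighbouring carbon, a piperazine whose other nitrogen carries a pyridine with a nitrile on it. Of the four atoms beside the axis of molecule A, N1 is bare, C4 belongs to a fused ring, C7 bears a hydrogen and C6 bears a fluorine.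

Next, molecule B: `O=C(N[C@@H]1CC[CH2:14][c:15]2c1c[n:13][n:16]2-[c:10]1[cH:9]ccc[c:11]1F)c1ccc(-n2ccnc2)cc1`. Here N16-C10 links the phenyl ring to a pyrazole fused onto a saturated carbon ring. That saturated ring carries an amide nitrogen, and the carbonyl leads to a benzene ring with an imidazole at the opposite corner. Next to the axis of molecule B, N13 is bare, C15 belongs to a fused ring, C9 bears a hydrogen and C11 bears a fluorine.

Last, molecule C: `F[c:23]1ccc[c:18]([OH:20])[c:21]1-[n:24]1[n:19]c(OC2CCNCC2)c2ccc[cH:17][c:22]21`. The bond N24-C21 joins the phenyl ring to the nitrogen of an indazole. An ether oxygen on the pyrazole carbon of the indazole connects it to a piperidine ring. Next to the axis of molecule C, C22 belongs to a fused ring, N19 is bare, C23 bears a fluorine and C18 bears a hydroxy group.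

Each shows a biaryl-type turn through the plane. Each ring offers two edges, and the turn pairs every edge with an edge of the partner ring. The molecules differ in more than the groups next to the axis. How do the three barriers rank?

Start with the pairings and the geometry, taking the drawings in order. At the transition state C4 of molecule A faces C7 and N1 faces C6. Before the turn the twist of one ring against the other of molecule A is about 55°, at the saddle point 1°, after the turn about 55°. On the edge where C4 of molecule A faces C7, the closest contact at the saddle point is N5···H7 at 2.16 Å.

In the flat form of molecule B C15 lines up with C9, and N13 with C11. The twist of one ring against the other of molecule B is about 55° before the turn, 6° at the transition state and about 65° after the turn. Where C15 of molecule B passes C9, H14···H9 closes to 1.89 Å at the saddle point.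

Going through the plane brings C22 of molecule C past C18 and N19 past C23. Before the turn the angle between the two ring planes of molecule C is about 65°, at the saddle point 1°, after the turn about 65°. At the saddle point, where C22 of molecule C meets C18, H17···O20 is down to 1.99 Å.

The potential mimics ωB97M-V/def2-TZVPD. Now for the energies, in the same order as the drawings. Gas-phase electronic energy is meant, measured from the starting minimum. The first drawing gives a 3.6 kcal/mol barrier for molecule A. A single starting conformer stands behind each barrier. End minus start of molecule A comes to 0.0 kcal/mol, and the two count as level.

The second entry in my notes is a barrier of 9.0 kcal/mol for molecule B. The end of molecule B lies 1.3 kcal/mol above the start.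

The third drawing ends the list with a climb of 15.4 kcal/mol to the saddle point for molecule C. The end of molecule C lies at 0.2 kcal/mol against the start, which counts as level. Each molecule has one located saddle point here, and others may exist. Back to the opening question, then, with all the numbers in hand. The barriers rise in the order molecule A, molecule B, molecule C.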